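`C[NH:2][CH2:4][NH:8][O:3][CH:7]=O`

Bonds for this step, so I can find them again: N2-C7 forms, while C4-N2 breaks and C7-O3 breaks. The whole thing is `C[NH:2][CH2:4][NH:8][O:3][CH:7]=O>>[O-:3][NH+:8]=[CH2:4].C[NH:2][CH:7]=O`.

Reading the reactant `C[NH:2][CH2:4][NH:8][O:3][CH:7]=O` as drawn: N2 carries a methyl group and is tied to the methylene C4. C4 is tied to N8, N8 to O3, and O3 holds the formyl carbon C7. So the chain runs N2, C4, N8, O3, C7, and the formyl group has to travel from one end of that chain to the other. N2 picks up C7 and lets go of C4; O3 lets go of C7. What leaves is `C[NH:2][CH:7]=O`, with the formyl group now on nitrogen. What remains is `[O-:3][NH+:8]=[CH2:4]`, where C4-N8 rises to a double bond and the drawn charges sit as plus on N8 and minus on O3. At the saddle point the reacting atoms form a ring of five atoms, namely N2, C4, N8, O3 and C7.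

One reactant molecule, two product molecules, one bond made against two given up. How high is the barrier for that, and how does the number move when the level changes?

Convention for these notes: unless something else is named, an energy here is an electronic energy at B3LYP-D3(BJ)/def2-SVP in the gas phase, and a barrier is counted from the minimum at the reactant end of the path. The saddle point and the minima on both sides were optimised at B3LYP-D3(BJ)/def2-SVP; every other level is a single point on those structures.

At the geometry's own level the calculation finds a 42.2 kcal/mol barrier in electronic energy above the minimum at the reactant end of the path at B3LYP-D3(BJ)/def2-SVP in the gas phase. Between the two ends of the path there is a reaction energy in electronic energy between the minima at the two ends of the path at B3LYP-D3(BJ)/def2-SVP in the gas phase that comes to 1.3 kcal/mol.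

Next, the same level with the dispersion term taken out. That leaves a 43.6 kcal/mol barrier in electronic energy above the minimum at the reactant end of the path at B3LYP/def2-SVP//B3LYP-D3(BJ)/def2-SVP in the gas phase. Said as a shift, at B3LYP-D3(BJ)/def2-SVP, in electronic energy, the D3(BJ) dispersion term lowers the barrier, counted from the minimum at the reactant end of the path, by 1.3 kcal/mol. The end-to-end balance is then a reaction energy in electronic energy between the minima at the two ends of the path at B3LYP/def2-SVP//B3LYP-D3(BJ)/def2-SVP in the gas phase that comes to -0.5 kcal/mol.

Two levels remain to go through. The single points yield a 45.1 kcal/mol barrier in electronic energy above the minimum at the reactant end of the path at M06-2X/def2-TZVP//B3LYP-D3(BJ)/def2-SVP in the gas phase. As a shift, set against B3LYP-D3(BJ)/def2-SVP, M06-2X/def2-TZVP//B3LYP-D3(BJ)/def2-SVP raises the barrier, counted from the minimum at the reactant end of the path, by 2.9 kcal/mol, both in electronic energy in the gas phase. For the balance between the ends I note a reaction energy in electronic energy between the minima at the two ends of the path at M06-2X/def2-TZVP//B3LYP-D3(BJ)/def2-SVP in the gas phase that comes to 8.8 kcal/mol.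

For the remaining level, the computed result is a 44.5 kcal/mol barrier in electronic energy above the minimum at the reactant end of the path at ωB97M-V/def2-TZVP//B3LYP-D3(BJ)/def2-SVP in the gas phase. Here set against B3LYP-D3(BJ)/def2-SVP, ωB97M-V/def2-TZVP//B3LYP-D3(BJ)/def2-SVP raises the barrier, counted from the minimum at the reactant end of the path, by 2.2 kcal/mol, both in electronic energy in the gas phase. With it comes a reaction energy in electronic energy between the minima at the two ends of the path at ωB97M-V/def2-TZVP//B3LYP-D3(BJ)/def2-SVP in the gas phase that comes to 7.7 kcal/mol.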